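What happens, bond by bond, in the step `C/[CH:8]=[CH:2]/[CH:3]=[CH:9]\[C:5](c1cccnc1)=[C:7]=O>>C[C@@H:8]1[CH:2]=[CH:3][CH:9]=[C:5](c2cccnc2)[C:7]1=O`, and how high is its barrier?

C7-C8 forms, and it is the one new bond; no bond breaks as drawn. The chain runs through C8, C2, C3, C9, C5 and C7, so joining its two ends closes a ring. C5-C9 rises to a double bond and C3-C2 rises to a double bond. C7-C5 drops to a single bond, C9-C3 drops to a single bond and C2-C8 drops to a single bond. The oxygen stays on C7 as a carbonyl group.

As drawn, from left to right, this step is a six-electron ring closure of a dienylketene to a cyclohexa-2,4-dienone.

As for the groups on the reacting atoms, C8 carries the methyl group and one hydrogen, C5 carries the pyridine ring, and C7 carries the oxygen. This leaves several questions open. How long is C7-C8 at the transition state, and how far has each bond moved there? Where does that structure lie between reactant and product? What happens to the charges on the two atoms that join? How high is the barrier, and where does the step end?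

By bond order is meant the Wiberg bond order in the IAO basis, by charge the IAO charge, at B3LYP-D3(BJ)/def2-SVP. The optimised transition state has C7-C8 measuring 2.25 Å at the transition state, and the closed ring has C7-C8 measuring 1.54 Å at the product end of the path. At the saddle point the new bond shows a C7-C8 bond order of 0.25 at the transition state, and C7-C8 has covered 26% of the way to its product bond order. Of the remaining bonds, one pair shows a C5-C9 bond order of 1.22 and a C3-C2 bond order of 1.23. The other three show a C7-C5 bond order of 1.41, a C9-C3 bond order of 1.60 and a C2-C8 bond order of 1.59. On the question of position, this is an early transition state, and the path runs in one stage.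

Turning to the joining atoms, the calculation places a charge of 0.45 e on C7 at the reactant end of the path and a charge of 0.38 e on C7 at the transition state. The other end of the chain shows a charge of -0.11 e on C8 at the reactant end of the path and a charge of -0.15 e on C8 at the transition state.

Now for the energies: unless something else is named, an energy here is an electronic energy with zero-point energy at ωB97M-V/def2-TZVP on geometries from B3LYP-D3(BJ)/def2-SVP in the gas phase, and a barrier is counted from the reactant at its lowest located minimum. The climb to the transition state comes out as a 12.2 kcal/mol barrier in electronic energy with zero-point energy above the reactant at its lowest located minimum at ωB97M-V/def2-TZVP//B3LYP-D3(BJ)/def2-SVP in the gas phase. The step ends with a -24.5 kcal/mol reaction energy in electronic energy with zero-point energy between the separate, relaxed molecules of the two sides at ωB97M-V/def2-TZVP//B3LYP-D3(BJ)/def2-SVP in the gas phase.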